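What can be read off the drawing before any number is asked for? The reactant is `[H]/N=[C:4](/C)[NH:8][C:9](=[O:6])O`. C4 carries a methyl group and a doubly bonded imine nitrogen with its hydrogen, and it is singly bonded to N8. N8 bears one hydrogen and is also joined to C9. C9 carries a hydroxyl group and the doubly bonded oxygen O6. In the product, `[H]/N=[C:4](/C)[O:6]/[C:9](O)=[N:8]/[H]`, C4 keeps its methyl group and its imine nitrogen, but its link to C9 now runs through O6. The bond C4-O6 forms. The bond N8-C4 breaks. N8-C9 rises to a double bond, and C9-O6 drops to a single bond. N8 keeps its hydrogen, so no proton moves. The reacting atoms C4, N8, C9 and O6 make a ring of four atoms at the transition state.

What would someone with only these structures say? The forecaster reasoned that a cyclic arrangement this small demands distortion at both C4 and C9, so that the barrier should stand above those of ordinary additions. The forecaster pictured O6 as the attacking atom at C4, with the imine nitrogen on C4 expected to take up the incoming electron density. It reasoned that N8 would detach only afterwards, as its lone pair folded back toward C9. C4-O6 was therefore expected to change before N8-C4. The path should then run as an addition-like stage and an elimination-like stage over one saddle point. The forecaster argued that the ring must be assembled before N8 could leave, so the transition state should be central.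

Before any of this can be checked, two conventions have to be known. On energies, barriers are counted from the minimum at the reactant end of the path; unless something else is named they are given in electronic energy, in the gas phase, at B3LYP-D3(BJ)/def2-SVP. On the bonds, by bond order is meant the Wiberg bond order in the IAO basis, by charge the IAO charge.

Where do C4 and O6 stand in the opening part of the path, and what has been paid by then? In the calculation, at 25% of the stretch of the path in which the bonds change the electronic energy at B3LYP-D3(BJ)/def2-SVP in the gas phase is 10.1 kcal/mol above the minimum at the reactant end of the path, with C4-O6 at 2.64 Å (bond order 0.01), N8-C4 at 1.45 Å (0.95).

The next thing to look at is the top of the profile, and the same two distances there. Where is it? The transition state lies at 75% of the stretch of the path in which the bonds change. There, at 75% of the stretch of the path in which the bonds change the electronic energy at B3LYP-D3(BJ)/def2-SVP in the gas phase is 55.5 kcal/mol above the minimum at the reactant end of the path, with C4-O6 at 1.89 Å (bond order 0.38), N8-C4 at 2.00 Å (0.35). On its location, the blind forecast that the transition state would be central holds: judged by how far the bond changes have come, the transition state is central.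

How high is the summit, then? The path's own level yields a barrier of 55.5 kcal/mol in electronic energy above the minimum at the reactant end of the path at B3LYP-D3(BJ)/def2-SVP in the gas phase. A single-point energy on the same geometry gives a barrier of 54.4 kcal/mol in electronic energy above the minimum at the reactant end of the path at ωB97M-V/def2-TZVP//B3LYP-D3(BJ)/def2-SVP in the gas phase. As to the height, the blind forecast of 40.0 kcal/mol for the barrier in electronic energy above the minimum at the reactant end of the path at B3LYP-D3(BJ)/def2-SVP in the gas phase was 15.5 kcal/mol too low.

Which of the two bonds has come further at the saddle point? The computed bond orders say that N8-C4 is further along than C4-O6 at the transition state. A sceptic also wants the midpoint of each change. N8-C4 reaches half of its change at 69% of the stretch of the path in which the bonds change. C4-O6 reaches half of its change at 79% of that stretch. The sequence: the blind forecast that C4-O6 would change before N8-C4 along the path has the numbers leaning against it: they put N8-C4 ahead, though not by enough on every measure for a firm call.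

One question remains: does a minimum interrupt the path? The forecast that the path would run in two stages holds: the path runs in two stages through a single transition state, with no minimum between them.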